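`C/[N:6]=[N+:3](\C)[N-:8]C(=O)C(F)F.CS[C:2]#[CH:1]`

Take N6-C2 and N8-C1, the two bonds that have to be made, and read them off the reaction as drawn: `C/[N:6]=[N+:3](\C)[N-:8]C(=O)C(F)F.CS[C:2]#[CH:1]>>CS[C:2]1=[CH:1][N:8](C(=O)C(F)F)[N:3](C)[N:6]1C`. The step drawn here, read from left to right, is a 1,3-dipolar cycloaddition of an azimine to an alkyne. What is the azimine here? It is a chain of three nitrogens: N6, N3, N8. N6 carries a methyl group and is drawn double-bonded to N3; N3 carries the second methyl group and the formal positive charge; N8 carries the formal negative charge and a difluoroacetyl group, bonded through its carbonyl carbon. And the alkyne? C2 carries a methylthio group through sulfur, and C1 carries one hydrogen. Which carbon takes which nitrogen? N6 bonds to C2, the carbon with the sulfur, and N8 bonds to C1, the carbon with the hydrogen. What has to be broken? No bond is lost outright: N6-N3 drops to a single bond, and C2-C1, a triple bond in the alkyne, is a double bond in the product. The product has a ring of five atoms, C2, C1, N8, N3 and N6, and its three nitrogens are all neutral as drawn. Barriers are heights above the separated molecules; the geometries are those optimised in the gas phase, and a solvent model enters by single-point energies on them; one level serves throughout, B3LYP-D3(BJ)/def2-SVP, and the energies are electronic. This step's barrier is 5.4 kcal/mol in the gas phase and 9.3 kcal/mol in a conductor-like polarizable continuum model of toluene: the change of medium shifts the barrier by +3.9 kcal/mol. Looking at all 406 counted steps of this class, a median shift of +2.0 kcal/mol is found, and a span of +0.8 kcal/mol to +3.3 kcal/mol for eight of ten; this step, itself counted, lies above that span. Where a further step of this class comes in, add 2.0 kcal/mol to the value in the gas phase, and the result estimates that step's barrier in the conductor-like model of toluene, in most cases within 1.3 kcal/mol, the farthest that the span runs from its median; the margin speaks of the shift alone and leaves open whether the continuum model is right; at 1.3 kcal/mol the margin is over half of the median's 2.0 kcal/mol: the rule says which way the barrier shifts rather than how far. For the step at hand, 5.4 kcal/mol plus 2.0 kcal/mol gives 7.4 kcal/mol; the calculation in the conductor-like model of toluene gives 9.3 kcal/mol, and that leaves 1.9 kcal/mol, outside the margin; the barrier in the gas phase, left as it is, lies 3.9 kcal/mol from the value computed in the conductor-like model of toluene.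

How often such an estimate holds was counted on some computed cases of the class; for further cases it may hold less often.

B3LYP-D3(BJ)/def2-SVP puts this step's gas-phase barrier too low: on the same geometries ωB97M-V/def2-TZVP gives 13.1 kcal/mol.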